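`Fc1ccccc1-c1cccc[n:9]1.[CH2:4]1[O:2][O:3]1`

Start with what you can read off the drawing. N9 is the ring nitrogen of a pyridine, and the ring carbon next to it carries a phenyl ring with a fluorine on it. The partner is a three-membered ring of O2, O3 and C4, and C4 carries two hydrogens. Here is the reaction as drawn: `Fc1ccccc1-c1cccc[n:9]1.[CH2:4]1[O:2][O:3]1>>Fc1ccccc1-c1cccc[n+:9]1[O-:2].[CH2:4]=[O:3]`. As drawn, from left to right, this step is an oxidation of a pyridine at nitrogen to its N-oxide by a dioxirane.

Which bonds must change? N9-O2 forms, O2-O3 breaks and O2-C4 breaks. O3 stays on C4, and O3-C4 rises to a double bond. O2 ends up on N9, which carries a formal positive charge in the drawing, with a formal negative charge on O2.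

What should you expect from these structures? The forecaster reasoned that N9 would attack O2 in a displacement, with O3 as the leaving group. O2-C4 should break only once O3 had become carbonyl-like on C4, so N9-O2 should change before O2-C4. The forecaster expected one transition state but two recognisable stages. The second stage should be the collapse that forms the carbonyl. The forecaster reasoned that a strongly exothermic oxygen transfer should have an early transition state. The forecaster judged the transfer easy and expected the aryl group next to N9 to add a little to the barrier.

Now follow the path, and keep two conventions in mind. Energies are given in electronic energy at B3LYP-D3(BJ)/def2-SVP in the gas phase and a barrier is counted from the complex of the two partners, unless something else is named. Charges are IAO charges and bond orders are Wiberg bond orders in the IAO basis.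

Look at the bonds around O2: at 2% of the stretch of the path in which the bonds change, the electronic energy at B3LYP-D3(BJ)/def2-SVP in the gas phase is 7.1 kcal/mol above the complex of the two partners, with N9-O2 at 2.22 Å (bond order 0.09), O2-O3 at 1.56 Å (0.87), O2-C4 at 1.37 Å (0.96).

Where does the transition state lie? The transition state is reached at 40% of the stretch of the path in which the bonds change.

How high is the climb? The calculation gives a barrier of 25.2 kcal/mol at ωB97M-V/def2-TZVP//B3LYP-D3(BJ)/def2-SVP in the gas phase, in electronic energy, above the complex of the two partners. Beside it stands a barrier of 16.3 kcal/mol at B3LYP-D3(BJ)/def2-SVP in the gas phase, in electronic energy, above the complex of the two partners. The blind forecast of 14.0 kcal/mol for the barrier in electronic energy above the complex of the two partners at B3LYP-D3(BJ)/def2-SVP in the gas phase came out 2.3 kcal/mol too low. As to its position, the blind forecast that the transition state would be early holds: at the transition state the three forming and breaking bonds stand, on average, at 38% of their change in bond order; under 40% counts as early and over 60% as late, so it is early; the per cent of the stretch measures something else, the place on the way.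

Do the bonds change together or one after the other? Along the path O2-O3 changes before O2-C4. O2-O3 reaches half of its change at 36% of the stretch of the path in which the bonds change, and O2-C4 reaches half of its change at 60% of that stretch.

What about O2-C4 at the transition state? N9-O2 is further along than O2-C4 at the transition state, and O2-O3 is further along than O2-C4 at the transition state. The blind forecast that N9-O2 would change before O2-C4 along the path has the numbers leaning in its favour: they put N9-O2 ahead at the transition state, though not by enough on every measure for a firm call.

Now look again at N9-O2, with O2-O3 and O2-C4 beside it: at 100% of the stretch of the path in which the bonds change, the electronic energy at B3LYP-D3(BJ)/def2-SVP in the gas phase is 25.3 kcal/mol below the complex of the two partners, with N9-O2 at 1.27 Å (bond order 1.24), O2-O3 at 2.61 Å (0.04), O2-C4 at 2.20 Å (0.10).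

The point at 100% of that stretch is not the path's end: its energy stands 7.1 kcal/mol above the minimum at the product end of the path. The calculation gives a reaction energy of -32.4 kcal/mol at B3LYP-D3(BJ)/def2-SVP in the gas phase, in electronic energy, between the minima at the two ends of the path.

And the shape of the path? The blind forecast that the path would run in two stages does not hold: the path runs in one stage.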